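What happens to the atoms in this step, `[CH2:8]=[CH2:1].[H]/N=C/[C:4](=O)/[CH:6]=N/[H]>>[H]/N=C/[C:4](=O)[CH2:1][CH2:8]/[CH:6]=N/[H]`, and what does its barrier come to?

The ring of atoms in which the bonds change holds four atoms at the saddle point: C1, C8, C6 and C4. The bonds that change in this step: two carbon-carbon bonds form, a carbon-carbon bond breaks and a carbon-carbon double bond becomes a single bond; the members of its class, steps that start from two molecules, drawn from a public data set and recomputed here, share this pattern. The sorting looks at the changing bonds and at which of them share an atom, at nothing beyond in the molecules; the members hold up to 10 non-hydrogen atoms.

One molecule is ethene, `[CH2:8]=[CH2:1]`: two methylene carbons, C1 and C8, each bearing two hydrogens and joined by a double bond. The other, `[H]/N=C/[C:4](=O)/[CH:6]=N/[H]`, is a ketone with an imine group on each side of its carbonyl carbon. C4 is that carbonyl carbon: it bears the oxygen, an imine carbon without a label, and C6. C6 is the labelled imine carbon: it bears one hydrogen and a double bond to a nitrogen, and that nitrogen carries a hydrogen of its own. The single bond C4-C6 joins the carbonyl carbon directly to this imine carbon, and C4-C6 breaks. C1-C4 forms, linking one methylene end of ethene to the carbonyl carbon. C8-C6 forms, linking the other methylene end to the imine carbon. C1-C8 drops to a single bond. The product is an open chain in which a two-carbon link, C1 and C8, stands between the carbonyl carbon and the imine carbon: C4 now bears C1 where it bore C6, and C6 now bears C8 where it bore C4.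

Measured from the separated molecules, the two barriers share one level, B3LYP-D3(BJ)/def2-SVP, which also gave geometries and harmonic frequencies; each gas counts as ideal, 1 atm, 298.15 K; in this class two molecules meet at the saddle point. The Gibbs free energy of activation is the electronic barrier plus the changes in zero-point energy and thermal enthalpy, plus the entropy term, which is minus the temperature times the change in entropy. This step's barrier: 52.6 kcal/mol in electronic energy, 65.2 kcal/mol in free energy; the correction is +12.6 kcal/mol. The entropy term alone comes to +12.9 kcal/mol: at the saddle point two molecules move as one unit, and free motion has turned into vibration. 186 of this class's steps give a median correction of +13.8 kcal/mol; their middle four fifths span +12.2 kcal/mol to +15.2 kcal/mol; the step told here lies inside that range. On a further step of the class add 13.8 kcal/mol to the electronic barrier and keep a margin of 1.6 kcal/mol: that held in at least four of five counted steps. For this step the sum is 66.4 kcal/mol, the computed barrier 65.2 kcal/mol: a gap of 1.2 kcal/mol, inside the margin.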